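`C[Si](C)(C)[C@@H:3]1[C:8](=O)[CH:6]=[C:2]1OC(F)(F)F`

One bond has to break, C8-C3, and that one cut opens the ring; no new bond forms between atoms that stand apart in the starting material. The remaining changes are changes of order among bonds already there: C8-C6 rises to a double bond, C2-C3 rises to a double bond, and C6-C2 drops to a single bond. The starting material, `C[Si](C)(C)[C@@H:3]1[C:8](=O)[CH:6]=[C:2]1OC(F)(F)F`, is a ketone built on a four-membered carbon ring with one double bond in the ring. Going round the ring from the carbonyl, you meet C8, C6, C2 and C3, and C3 is joined back to C8. C8 is the carbonyl carbon. C6 carries one hydrogen and stands between the carbonyl carbon and C2. C2 carries the trifluoromethoxy group, attached through its oxygen. C3 is the saturated ring carbon and the one stereocentre of the molecule, with a hydrogen and the trimethylsilyl group on it. The product, `C[Si](C)(C)/[CH:3]=[C:2](/OC(F)(F)F)[CH:6]=[C:8]=O`, has no ring at all: it is an open chain of four carbons. At one end stands C8, doubly bonded both to its oxygen and to C6. C6 keeps its hydrogen and links that end to C2. The trifluoromethoxy group stays on C2. The trimethylsilyl group and the hydrogen stay on C3, which now closes the other end of the chain as an alkene carbon, so the stereocentre of the starting material is gone. As drawn, the trimethylsilyl and trifluoromethoxy groups stand on opposite sides of the new alkene, and the trimethylsilyl group shares its side with C6. Every group stays on the carbon it started on, and one molecule goes in and one comes out. 35 reactions that we have computed ourselves make up a card of this reaction's class: each, as drawn, an electrocyclic ring opening of a cyclobutenone to a vinylketene, each with a path that joins its two ends; all of them have a group bound through O, N, S or Se as their varied group, and have 12 to 16 non-hydrogen atoms in all. The level is ωB97M-V/def2-TZVP//B3LYP-D3(BJ)/def2-SVP in the gas phase, the energies are electronic, and a barrier counts from the minimum at the reactant end of the path. The card's median barrier is 28.8 kcal/mol, and eight of ten of its barriers lie between 22.3 kcal/mol and 35.6 kcal/mol. As an estimate for a member left out, the median of the others has a mean absolute error of 4.4 kcal/mol; for 31% of the members it lies within two kcal/mol. Left out in its turn, this reaction is given 29.0 kcal/mol. The barrier from the calculation itself is 22.3 kcal/mol. Among the card's barriers this one lies at the lower edge of the span that holds eight of ten. The estimate came out 6.7 kcal/mol too high, a miss larger than the card's mean error of 4.4 kcal/mol. At the saddle point, C8-C3 measures 2.11 Å to 2.20 Å in eight of ten of the card's reactions, 2.16 Å by the card's estimate and 2.15 Å in the calculation. The saddle point is central, judged by how far the bond changes have come.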